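`CC(=O)[N-:4]/[N+:1](C)=[N:5]/C.C[CH:9]=[CH2:3]`

Look first at what sits on the reacting atoms. N4 carries an acetyl group, N1 in the middle of the nitrogen chain carries a methyl group, and N5 carries another methyl group. On the alkene, C9 bears a methyl group and C3 is a bare methylene end. Here is the step as drawn: `CC(=O)[N-:4]/[N+:1](C)=[N:5]/C.C[CH:9]=[CH2:3]>>CC(=O)[N:4]1[N:1](C)[N:5](C)[C@H:9](C)[CH2:3]1`. The step drawn here, read from left to right, is a 1,3-dipolar cycloaddition of an azimine to an alkene. What has to change? N5-C9 forms, N4-C3 forms, N5-N1 drops to a single bond and C9-C3 drops to a single bond. The product carries a five-membered ring of three nitrogens and two carbons.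

How high should the climb be? The forecaster reasoned that the acetyl group would temper the nucleophilicity at N4. The forecaster judged that propene would offer little electronic help. It reasoned that a reactive nitrogen-rich dipole meeting an unactivated alkene would need an ordinary climb. And the energy of the whole step? The forecaster reasoned that a weak nitrogen-nitrogen double bond and a carbon-carbon pi bond would be traded for two new nitrogen-carbon sigma bonds. The forecaster argued that the dipole would give up its charge separation and its conjugation with the acetyl group. That should leave the step downhill, but by a limited amount.

Now to the calculation. So that you can read what comes, unless something else is named, an energy here is an electronic energy at ωB97M-V/def2-TZVP on geometries from B3LYP-D3(BJ)/def2-SVP in the gas phase, and a barrier is counted from the separated molecules. The path computed for this step runs through the endo saddle point. Over the saddle point you face a barrier in electronic energy above the separated molecules at ωB97M-V/def2-TZVP//B3LYP-D3(BJ)/def2-SVP in the gas phase that comes to 15.3 kcal/mol. As for the climb, the blind forecast of 14.0 kcal/mol for the barrier in electronic energy above the separated molecules at ωB97M-V/def2-TZVP//B3LYP-D3(BJ)/def2-SVP in the gas phase came out 1.3 kcal/mol too low, which counts as a hit.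

From where do you count it? Move the start of the count and you arrive at a barrier in electronic energy above the complex of the two partners at ωB97M-V/def2-TZVP//B3LYP-D3(BJ)/def2-SVP in the gas phase that comes to 21.3 kcal/mol. Counted from the complex of the two partners the barrier in electronic energy at B3LYP-D3(BJ)/def2-SVP in the gas phase is 7.8 kcal/mol higher than counted from the separated molecules. Keep basis-set superposition in mind: with a double-zeta basis, partners that sit close use each other's basis functions, so the complex and the saddle point both come out a few kcal/mol too low relative to the separated molecules.

What happens if you keep the geometries and change the level? On the geometries optimised at B3LYP-D3(BJ)/def2-SVP, the saddle point's and those of the minima on both sides, the barrier in electronic energy above the separated molecules in the gas phase comes to 7.7 kcal/mol at B3LYP-D3(BJ)/def2-SVP, 7.9 kcal/mol at B3LYP-D3(BJ)/6-31G(d), 15.3 kcal/mol at M06-2X/def2-TZVP, 15.7 kcal/mol at ωB97X-D/def2-TZVP and 15.3 kcal/mol at ωB97M-V/def2-TZVP. Take the comparisons one at a time. Set against B3LYP-D3(BJ)/def2-SVP, B3LYP-D3(BJ)/6-31G(d)//B3LYP-D3(BJ)/def2-SVP moves the barrier, counted from the separated molecules, by 0.2 kcal/mol, which counts as about the same, both in electronic energy in the gas phase. Then, set against B3LYP-D3(BJ)/def2-SVP, M06-2X/def2-TZVP//B3LYP-D3(BJ)/def2-SVP raises the barrier, counted from the separated molecules, by 7.6 kcal/mol, both in electronic energy in the gas phase. And then, set against B3LYP-D3(BJ)/def2-SVP, ωB97X-D/def2-TZVP//B3LYP-D3(BJ)/def2-SVP raises the barrier, counted from the separated molecules, by 8.0 kcal/mol, both in electronic energy in the gas phase.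

What about the medium? Here are the continuum models, one solvent at a time. Going from the gas phase to a conductor-like polarizable continuum model of acetonitrile at B3LYP-D3(BJ)/def2-SVP, in electronic energy, raises the barrier, counted from the separated molecules, by 3.4 kcal/mol, and going from the gas phase to the SMD (solvation model based on density) continuum model of acetonitrile at B3LYP-D3(BJ)/def2-SVP, in electronic energy, raises the barrier, counted from the separated molecules, by 2.8 kcal/mol. Going from the gas phase to a conductor-like polarizable continuum model of toluene at B3LYP-D3(BJ)/def2-SVP, in electronic energy, raises the barrier, counted from the separated molecules, by 1.9 kcal/mol, and going from the gas phase to the SMD (solvation model based on density) continuum model of toluene at B3LYP-D3(BJ)/def2-SVP, in electronic energy, raises the barrier, counted from the separated molecules, by 1.1 kcal/mol.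

Where does the step lead? The path closes with a -30.8 kcal/mol reaction energy in electronic energy between the minima at the two ends of the path at ωB97M-V/def2-TZVP//B3LYP-D3(BJ)/def2-SVP in the gas phase. The step also shows a -28.0 kcal/mol reaction energy in electronic energy between the minima at the two ends of the path at B3LYP-D3(BJ)/def2-SVP in the gas phase. It likewise has a -47.0 kcal/mol reaction energy in electronic energy between the separate, relaxed molecules of the two sides at ωB97M-V/def2-TZVP//B3LYP-D3(BJ)/def2-SVP in the gas phase. The blind forecast of -30.0 kcal/mol for the reaction energy in electronic energy between the separate, relaxed molecules of the two sides at ωB97M-V/def2-TZVP//B3LYP-D3(BJ)/def2-SVP in the gas phase came out 17.0 kcal/mol too high.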